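`C/[N:4]=[N+:5](\C)[N-:3]C(=O)C(F)(F)F.COC[C:7]#[CH:1]>>COC[C:7]1=[CH:1][N:3](C(=O)C(F)(F)F)[N:5](C)[N:4]1C`

`C/[N:4]=[N+:5](\C)[N-:3]C(=O)C(F)(F)F.CC(C)[C:7]#[CH:1]>>CC(C)[C:7]1=[CH:1][N:3](C(=O)C(F)(F)F)[N:5](C)[N:4]1C`

Each of the two reactions drawn here, read from left to right, is a 1,3-dipolar cycloaddition of an azimine to an alkyne.

The methoxymethyl member and the isopropyl member share one azimine, a chain of the three nitrogen atoms N4, N5 and N3. N4 bears a methyl group and is double-bonded to N5. N5 bears a second methyl group and a formal positive charge. N3 bears a formal negative charge and a trifluoroacetyl group. The partner in each reaction is a terminal alkyne, with a triple bond C7-C1, a hydrogen on C1 and a substituent on C7. In both members, two bonds form: N4-C7 joins one end of the azimine to the substituted alkyne carbon, and N3-C1 joins the other end to the carbon that bears hydrogen. No bond breaks as drawn. N4-N5 drops to a single bond, and C7-C1, drawn triple in the alkyne, stands as a double bond in the product. The one group that is changed sits on C7, an atom that takes on a new bond. The methoxymethyl member has a methylene carbon there, which carries a methoxy oxygen; the isopropyl member has a carbon there that carries two methyl groups and a hydrogen. Each product is an uncharged five-membered ring of the atoms C7, C1, N3, N5 and N4, with every substituent still on its original atom.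

Both levels are asked on one set of geometries, optimised at B3LYP-D3(BJ)/def2-SVP; two barriers that lie 1.0 kcal/mol or less apart count as too close to call; electronic energy and the gas phase hold for every barrier here; both members' barriers are counted from the separated molecules.

At B3LYP-D3(BJ)/def2-SVP the barrier is 4.3 kcal/mol for the methoxymethyl member and 5.8 kcal/mol for the isopropyl member, a gap of 1.5 kcal/mol with the methoxymethyl member as the lower.

At B3LYP-D3(BJ)/def2-TZVP the calculation gives 10.9 kcal/mol for the methoxymethyl member and 12.1 kcal/mol for the isopropyl member: the methoxymethyl member has the lower one, by 1.2 kcal/mol.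

The methoxymethyl member's barrier moves by +6.6 kcal/mol from B3LYP-D3(BJ)/def2-SVP to B3LYP-D3(BJ)/def2-TZVP, the isopropyl member's by +6.3 kcal/mol; the isopropyl member's barrier less the methoxymethyl member's makes a gap of +1.5 kcal/mol before the change and of +1.2 kcal/mol after, a move of 0.3 kcal/mol.

With 532 pairs of 359 reactions of this class counted, by size, the median move is 5.1 kcal/mol for a barrier and 0.6 kcal/mol for a gap, and eight gaps of ten move by 1.4 kcal/mol or less; of the 355 pairs whose gap is called at B3LYP-D3(BJ)/def2-SVP, the order is kept at B3LYP-D3(BJ)/def2-TZVP by 311, turned round by none and too close to call for 44; this pair is one of those counted.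

For a further pair of this class, what the gap is at B3LYP-D3(BJ)/def2-SVP serves as the estimate at B3LYP-D3(BJ)/def2-TZVP, and 1.4 kcal/mol is what eight of ten keep within; a single barrier is another matter: its median move, 5.1 kcal/mol, is at least twice the gap's, 0.6 kcal/mol; the 1.4 kcal/mol comes from the spread of the gaps' moves and holds nothing of the error of either level.

The gap of this pair moves by 0.3 kcal/mol, which lies within the 1.4 kcal/mol of eight in ten; the methoxymethyl member has the lower barrier at B3LYP-D3(BJ)/def2-SVP and at B3LYP-D3(BJ)/def2-TZVP alike: the order holds.

How often such an estimate holds was counted on some computed cases of the class; for further cases it may hold less often.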